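Student: How do these two molecules join into a ring, how high is the barrier, and where on the path does the transition state lie?

Tutor: Begin with the groups on the reacting atoms, as the drawing has them: `Br[C:6]#[N+:1][O-:7].COC(=O)[C:5](NC(C)=O)=[CH2:4]>>COC(=O)[C@:5]1(NC(C)=O)[C:6](Br)=[N:1][O:7][CH2:4]1`. In `Br[C:6]#[N+:1][O-:7]`, C6 carries the bromine and is triply bonded to N1; N1 bears a positive formal charge and is joined to O7, which bears a negative one. In `COC(=O)[C:5](NC(C)=O)=[CH2:4]`, C5 carries two groups, the methyl ester group and the acetamido group, while its double-bond partner C4 is a methylene end with two hydrogens.

Now read across to the right-hand side of the drawing. Two bonds form there: C6-C5 and O7-C4. C5-C4 drops to a single bond. C6-N1 is drawn triple on the left and double on the right, and the bromine stays on C6. O7-N1 is drawn single on both sides, and the formal charges on N1 and O7 are gone. The product as drawn holds a five-membered ring, and going round it one meets the carbon with the two groups, the carbon with the bromine, the nitrogen, the oxygen and the methylene carbon. C5 keeps both of its groups and ends up with four different substituents.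

The step drawn here, read from left to right, is a 1,3-dipolar cycloaddition of a nitrile oxide to an alkene. The path has a single stage.

Two conventions come next. Energies are given in electronic energy at B3LYP-D3(BJ)/def2-SVP in the gas phase, unless something else is named, and a barrier is counted from the complex of the two partners. The bond orders are of Wiberg's kind, in the IAO basis.

Now take C6-C5 and O7-C4, the two bonds that form. 25% into the stretch of the path in which the bonds change, the electronic energy at B3LYP-D3(BJ)/def2-SVP in the gas phase stands at 13.4 kcal/mol above the complex of the two partners; C6-C5 is 2.41 Å long (bond order 0.14), O7-C4 is 2.28 Å long (0.18).

Where does the transition state lie? The transition state lies at 35% of the stretch of the path in which the bonds change. Judged by how far the bond changes have come, the transition state is early. At that transition state the reacting atoms form a ring of five atoms. The shape is s-trans: the non-reacting carbonyl group on C5 has its oxygen on the side of its bond to C5 away from the double bond C5-C4.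

How high is that saddle point? The calculation finds a barrier in electronic energy above the complex of the two partners at B3LYP-D3(BJ)/def2-SVP in the gas phase that comes to 14.4 kcal/mol. Beside it stands a barrier in electronic energy above the complex of the two partners at ωB97M-V/def2-TZVP//B3LYP-D3(BJ)/def2-SVP in the gas phase that comes to 17.2 kcal/mol.

Return to C6-C5 and O7-C4. 74% into the stretch of the path in which the bonds change, the electronic energy at B3LYP-D3(BJ)/def2-SVP in the gas phase stands at 4.0 kcal/mol below the complex of the two partners; C6-C5 is 1.88 Å long (bond order 0.68), O7-C4 is 1.77 Å long (0.74). The point at 74% of that stretch is not the path's end: its energy stands 30.7 kcal/mol above the minimum at the product end of the path. The step has a reaction energy in electronic energy between the minima at the two ends of the path at B3LYP-D3(BJ)/def2-SVP in the gas phase that comes to -34.7 kcal/mol. On the same geometries the more reliable ωB97M-V/def2-TZVP gives this step a reaction energy of -45.2 kcal/mol.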